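Notes to self, structures before anything else: `Br[C:1](/[CH:2]=[CH:9]\[CH:3]=[CH2:7])=[CH2:6]>>Br[C:1]1=[CH:2][CH:9]=[CH:3][CH2:7][CH2:6]1`. The only group on the chain that is not hydrogen is bromine, on C1. C1 stands right next to C6, one of the two chain ends. C6 and C7 are both bare methylene ends, each carrying two hydrogens, and C2, C9 and C3 each carry one hydrogen. As drawn, from left to right, this step is a 6 pi electrocyclic ring closure.

The reactant is an open chain of six carbons, running C6, C1, C2, C9, C3, C7, with three double bonds and two single bonds in alternation. C1-C6, C9-C2 and C7-C3 are the double bonds; C2-C1 and C3-C9 are the single ones. The middle double bond, C9-C2, is drawn cis, with C1 and C3 on the same side of it.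

Now the changes. C7-C6 forms, a new carbon-carbon bond between the two chain ends, and this closes the chain. C1-C6 drops to a single bond. C9-C2 drops to a single bond. C7-C3 drops to a single bond. C2-C1 rises to a double bond, and C3-C9 rises to a double bond. The bromine stays on C1 throughout, and every hydrogen stays on its carbon.

The product is a cyclohexadiene, a six-membered carbon ring with two double bonds. Its new C7-C6 bond joins two ring methylene groups, and C1 now bears the bromine as a member of a ring double bond.

Both barriers are electronic energies in the gas phase, counted from the reactant at its lowest located minimum, on geometries from B3LYP-D3(BJ)/def2-SVP. The barrier of this step: 25.8 kcal/mol at B3LYP/def2-SVP; 24.2 kcal/mol at B3LYP-D3(BJ)/def2-SVP; the move, -1.6 kcal/mol. Over 171 steps of the class, computed alike, that change has a median of -1.5 kcal/mol; its middle eight tenths run from -3.3 kcal/mol to -1.0 kcal/mol: this step lies inside that span. The barrier at B3LYP/def2-SVP with the class's median added came within 1.8 kcal/mol of the barrier at B3LYP-D3(BJ)/def2-SVP in eight of ten or more of these steps: allow for as much on a next step of the class. On this step itself 25.8 kcal/mol with the median added gives 24.3 kcal/mol, 0.1 kcal/mol from the 24.2 kcal/mol at B3LYP-D3(BJ)/def2-SVP: within that allowance.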